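The bonds to watch in `CC[S:9]([CH2:7][CH3:4])=[N:1]S(=O)(=O)c1ccccc1>>[CH2:4]=[CH2:7].CC[S:9][NH:1]S(=O)(=O)c1ccccc1` are H4-N1, H4-C4 and C7-S9. The step drawn here, read from left to right, is a syn elimination of a sulfilimine over five centres, the nitrogen taking the beta hydrogen, giving an alkene and a sulfenamide. The starting molecule, `CC[S:9]([CH2:7][CH3:4])=[N:1]S(=O)(=O)c1ccccc1`, has two sulfur atoms, and the reacting one is S9. S9 is bonded to three neighbours: N1 through a drawn double bond, C7, and the methylene carbon of a second ethyl group. C7 is itself a methylene carbon, and it carries C4, a methyl carbon whose three hydrogens include H4. N1 has one further neighbour, the sulfur of a benzenesulfonyl group, which bears two oxygens and a phenyl ring. Walking along the chain from nitrogen, the atoms run N1, S9, C7, C4, H4, so H4 stands four bonds away from N1 as drawn. H4 has to leave C4 and attach to N1: H4-N1 forms and H4-C4 breaks. C7-S9 breaks in the same step. What is new on the carbon side is C4-C7, which rises to a double bond in ethene, `[CH2:4]=[CH2:7]`, where C4 and C7 each bear two hydrogens. What is new on the other side is `CC[S:9][NH:1]S(=O)(=O)c1ccccc1`: S9 now holds the second ethyl group and N1 through a single bond, and N1 bears the former H4 and the benzenesulfonyl group. Counted from the reactant at its lowest located minimum: electronic energies, gas phase, geometries from B3LYP-D3(BJ)/def2-SVP throughout. This step's barrier reads 33.8 kcal/mol at M06-2X/def2-TZVP and 34.8 kcal/mol at ωB97M-V/def2-TZVP, a move by +1.0 kcal/mol. Computed alike, 95 steps of its class show a median move of +1.2 kcal/mol; eight of ten are found in the span from +0.8 kcal/mol to +1.6 kcal/mol: this step lies inside that span. The ωB97M-V/def2-TZVP barrier of a next step computed alike is estimated from its M06-2X/def2-TZVP barrier by adding the class's median, and 0.4 kcal/mol is the allowance: eight of ten or more of the steps counted came within the allowance. Two distances for this step: 1.0 kcal/mol between its barriers at M06-2X/def2-TZVP and at ωB97M-V/def2-TZVP as they stand, 0.2 kcal/mol once the median is added (35.0 kcal/mol): the latter is within the allowance. This step is itself among the 95 steps counted.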